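`CO[C:4](C)=[C:5]=O.CCC[CH:3]=[O:9]>>CCC[C@H:3]1[C@:4](C)(OC)[C:5](=O)[O:9]1`

`CC[C:4](C)=[C:5]=O.CCC[CH:3]=[O:9]>>CCC[C@H:3]1[C@:4](C)(CC)[C:5](=O)[O:9]1`

Read from left to right, both reactions drawn here are of one class: each is a [2+2] cycloaddition of a ketene with a carbonyl compound to a beta-lactone.

The single change between the two structures is the group on C4 of the ketene: the methoxy member carries a methoxy group there, joined through its oxygen, and the ethyl member an ethyl group, joined through its methylene carbon. In both ketenes C4 also bears a methyl group and is double-bonded to C5, which is double-bonded in turn to the ketene oxygen. The partner in both reactions is butanal, whose carbonyl carbon C3 bears a propyl chain and a hydrogen and is double-bonded to O9. Two bonds form: C4-C3 and C5-O9. C4-C5 drops to a single bond, and C3-O9 drops to a single bond. The changed group thus stands directly on an atom that gains a bond. Each product holds a four-membered ring of three carbons and one oxygen. In that ring, C5 keeps the former ketene oxygen as a carbonyl oxygen, C3 keeps the propyl chain, and C4 holds the methyl group beside the methoxy or ethyl group. Both products are drawn with a defined configuration at C3 and C4.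

Each structure is the one optimised in the gas phase, with the solvent model added by a single-point calculation; electronic energy and the level B3LYP-D3(BJ)/def2-SVP apply to every barrier here; gaps of 1.0 kcal/mol or less are left uncalled; a barrier means, for both members, the height above the separated molecules.

For the methoxy member the barrier in the gas phase is 10.9 kcal/mol, for the ethyl member it is 22.3 kcal/mol; between the two lies a gap of 11.4 kcal/mol, the methoxy member being the lower.

In a conductor-like polarizable continuum model of toluene, the methoxy member has a barrier of 11.6 kcal/mol and the ethyl member one of 22.7 kcal/mol; the methoxy member's is the lower by 11.1 kcal/mol.

Between the gas phase and the conductor-like model of toluene the two barriers move by +0.7 kcal/mol (the methoxy member) and +0.4 kcal/mol (the ethyl member); the ethyl member's barrier less the methoxy member's makes a gap of +11.4 kcal/mol before the change and of +11.1 kcal/mol after, a move of 0.3 kcal/mol.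

Over 458 counted pairs, made of 356 reactions of this class, barriers move by 0.5 kcal/mol in the median, gaps by 0.3 kcal/mol, each taken without its sign; in eight of ten pairs the gap moves by 0.7 kcal/mol at most; counted over the 335 pairs whose gap is called in the gas phase: the same order in the conductor-like model of toluene in 318, the other order in none, too close to call in 17; the count takes in this pair too.

When a further pair of the class is taken up, what the gap is in the gas phase serves as the estimate in the conductor-like model of toluene, and eight of ten stay within 0.7 kcal/mol of that; a barrier by itself moves by 0.5 kcal/mol in the median, more than a gap (0.3 kcal/mol) but less than twice as far; the 0.7 kcal/mol comes from the spread of the gaps' moves and says nothing of the error of the continuum model.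

Here the gap moves by 0.3 kcal/mol, which is within the allowance of 0.7 kcal/mol; and the order stands: the lower barrier is the methoxy member's in the gas phase and in the conductor-like model of toluene.

How often such an estimate holds was counted on some computed cases of the class; for further cases it may hold less often.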